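Which atoms make up the ring in which the bonds change? The reaction as drawn is `N[C:8](N)=[NH+:2][CH-:7]N.C[CH2:4]C>>C[CH:4](C)[CH:7](N)[NH:2][CH:8](N)N`, and at the saddle point the reacting atoms form a ring of five: C7, N2, C8, H4 and C4. What changes in this step is this: a carbon-carbon bond forms, a carbon-hydrogen bond forms, a carbon-hydrogen bond breaks and a carbon-nitrogen double bond becomes a single bond; the class of this step holds steps that start from two molecules, taken from a public data set and computed anew, that share one pattern of such changes with it. In the steps of one class the same bonds change and the same ones share an atom; the members have at most 10 non-hydrogen atoms.

What are the two molecules? The one that holds C8 is neutral overall and carries two formal charges on neighbouring atoms. N2 bears one hydrogen and the positive charge, and C7 bears one hydrogen, an amino group and the negative charge. N2 is double-bonded to C8, and C8 carries two amino groups. The other molecule is propane: C4 is its central carbon, with two methyl groups and two hydrogens, of which H4 is one.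

Which bonds change? The C4-H4 bond breaks and the C8-H4 bond forms. The C7-C4 bond forms, and this new bond joins the two molecules. The C8-N2 bond drops to a single bond.

What is new in the product? There is one molecule, and it has no formal charges. C7 now bears C4, N2, an amino group and its hydrogen. C8 bears the former H4, N2 and two amino groups. C4 bears two methyl groups, one hydrogen and C7.

The two barriers are taken from the separated molecules; one level serves throughout, B3LYP-D3(BJ)/def2-SVP, for geometries and harmonic frequencies too; free energies are for ideal gases at 1 atm each, 298.15 K; in this class two molecules meet at the saddle point. From electronic to Gibbs free energy a barrier adds three changes: zero-point energy, thermal enthalpy, and entropy times minus the temperature. This step's barrier goes from 23.8 kcal/mol in electronic energy to 34.6 kcal/mol in free energy: by +10.8 kcal/mol. At the saddle point the two partners travel and tumble as one body; the free motion that is lost shows in the entropy term, +12.9 kcal/mol by itself. +9.7 kcal/mol is the median correction over 64 of the class's steps, and +8.0 kcal/mol to +11.4 kcal/mol holds four in five of them; the step told here lies inside that range. With only the electronic barrier of a further step in hand: add 9.7 kcal/mol, keep 1.7 kcal/mol as margin; at least four of five counted steps lay inside. Here: 23.8 kcal/mol plus 9.7 kcal/mol makes 33.5 kcal/mol, against 34.6 kcal/mol computed: 1.1 kcal/mol apart, inside the margin.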